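Look at the starting material before anything else, `COc1cccc([C@H:7]([C:5]#[CH:8])[O:3][CH:6]=[CH2:4])c1`. You see that C7 is the crowded crossroads of the molecule as drawn: it carries a hydrogen, a benzene ring with a methoxy group in the meta position, the alkyne carbon C5 and the ether oxygen O3. The alkyne ends at C8, which bears only a hydrogen. On the other side of O3 sits a vinyl group, C6 and then the methylene end C4. Now look at the product, `COc1cccc([CH:7]=[C:5]=[CH:8][CH2:4][CH:6]=[O:3])c1`. What has to happen? C4-C8 forms and O3-C7 breaks. Around them, C6-O3 rises to a double bond, C7-C5 rises to a double bond, C4-C6 drops to a single bond, and C5-C8 goes from triple to double. An aldehyde and an allene next to the aryl ring are the result. Count the reacting atoms and you find that they form a ring of six at the transition state.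

What would you say with nothing but these drawings? The forecaster reasoned that a cyclic shift of this kind would pass through a single transition state with no intermediate. It reasoned that the aryl group on C7 should stabilise whatever character develops there when the oxygen leaves. The forecaster expected the alkyne end to need rehybridising, so that the new carbon-carbon bond would come second. The forecaster thought that the gain of a carbonyl group should pull the saddle point toward the reactant side, but it argued that the uneven bond changes would push it back to the middle. For the height, it assumed the usual value for plain vinyl ethers and expected the aryl group to take something off it.

Now walk along the path with me. Two conventions are needed. On energies, barriers are counted from the minimum at the reactant end of the path; unless something else is named they are given in electronic energy, in the gas phase, at B3LYP-D3(BJ)/def2-SVP. On bonds, by bond order is meant the Wiberg bond order in the IAO basis, by charge the IAO charge.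

Where do the two key bonds stand on the way up? Keep your eye on the ether oxygen and on the gap between the two carbon ends: 26% into the stretch of the path in which the bonds change, the electronic energy at B3LYP-D3(BJ)/def2-SVP in the gas phase stands at 20.3 kcal/mol above the minimum at the reactant end of the path; C4-C8 is 2.56 Å long (bond order 0.11), O3-C7 is 1.73 Å long (0.63).

How high is the top? The climb comes out as a barrier of 22.8 kcal/mol in electronic energy above the minimum at the reactant end of the path at B3LYP-D3(BJ)/def2-SVP in the gas phase. On the same geometries a second method yields a barrier of 29.5 kcal/mol in electronic energy above the minimum at the reactant end of the path at ωB97M-V/def2-TZVP//B3LYP-D3(BJ)/def2-SVP in the gas phase. The blind forecast of 28.0 kcal/mol for the barrier in electronic energy above the minimum at the reactant end of the path at B3LYP-D3(BJ)/def2-SVP in the gas phase lies 5.2 kcal/mol over the calculated value.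

And where on the path does that top lie? The transition state comes at 39% of the stretch of the path in which the bonds change. As to its position, the blind forecast that the transition state would be central does not hold: judged by how far the bond changes have come, the transition state is early.

Move on past the summit and compare the two bond orders for yourself: 49% into the stretch of the path in which the bonds change, the electronic energy at B3LYP-D3(BJ)/def2-SVP in the gas phase stands at 21.8 kcal/mol above the minimum at the reactant end of the path; C4-C8 is 2.32 Å long (bond order 0.34), O3-C7 is 2.00 Å long (0.32).

Which of the two bonds is the quicker one? O3-C7 reaches half of its change at 37% of the stretch of the path in which the bonds change, and C4-C8 reaches half of its change at 60% of that stretch. Now the sequence: the blind forecast that O3-C7 would change before C4-C8 along the path holds: along the path C4-C8 lags behind O3-C7.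

One question remains, the number of stages. The forecast that the path would run in one stage holds: the path runs in one stage.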